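Take the reaction as drawn, `C/[CH:8]=[N+:2](/C)[O-:9].C/[N:5]=[CH:4]/CC(F)(F)F>>C[C@@H:8]1[N:2](C)[O:9][N:5](C)[C@@H:4]1CC(F)(F)F`, and start with the groups at its reacting atoms. What sits on C8? A methyl group and one hydrogen, and C8 is double-bonded to N2, which bears a methyl group of its own, a formal positive charge and O9, the atom with the formal negative charge. And on the other molecule? N5 bears a methyl group and is double-bonded to C4, while C4 bears one hydrogen and a methylene group that ends in a trifluoromethyl group. As drawn, from left to right, this step is a 1,3-dipolar cycloaddition of a nitrone to an imine. This way round is one of two ways in which these two partners could add; calculation alone does not settle which way such partners take in an experiment. What is new on the product side? You can read it straight off the labels: C8-C4 forms between the two carbons, and O9-N5 forms between the oxygen and the imine's nitrogen. What is gone? The double bonds of the left side: C8-N2 drops to a single bond, and C4-N5 drops to a single bond. The formal charges are gone as well. The right side shows one molecule, with a five-membered ring. You walk that ring as C8, N2, O9, N5, C4. And C8 and C4? Each now bears four different groups, and the product is drawn with a defined configuration at both. The comparison is of electronic energies in the gas phase; the geometries come from B3LYP-D3(BJ)/def2-SVP and stay the same at both levels; reaction energies are differences between the separate, relaxed molecules of the two sides. This step's reaction energy is 5.8 kcal/mol at B3LYP-D3(BJ)/def2-SVP and 14.3 kcal/mol at B3LYP-D3(BJ)/def2-TZVP: the reaction energy shifts by +8.5 kcal/mol. In this class, with 73 steps counted, shifts run from +6.9 kcal/mol to +9.6 kcal/mol in eight cases of ten, with a median of +7.7 kcal/mol; not among those counted, this step lies inside that span. With a further step of this class in hand, the estimate of the reaction energy at B3LYP-D3(BJ)/def2-TZVP is the value at B3LYP-D3(BJ)/def2-SVP plus 7.7 kcal/mol, with a margin of 1.9 kcal/mol, as far as that span reaches from the median; that margin is on the change of level alone. This step by the rule: 5.8 kcal/mol plus 7.7 kcal/mol comes to 13.5 kcal/mol, against 14.3 kcal/mol at B3LYP-D3(BJ)/def2-TZVP; the difference, 0.8 kcal/mol, is inside the margin. On the same geometries the more reliable ωB97M-V/def2-TZVP gives this step a reaction energy of +3.8 kcal/mol.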